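`C[C:7](C)=[S+:5][O-:3].C[C:1]#[C:6]c1ccc(C#N)cc1`

Five atoms make up the ring in which the bonds change: C7, S5, O3, C1 and C6. The reaction as drawn is `C[C:7](C)=[S+:5][O-:3].C[C:1]#[C:6]c1ccc(C#N)cc1>>C[C:7]1(C)[S:5][O:3][C:1](C)=[C:6]1c1ccc(C#N)cc1`. As drawn, from left to right, this step is a 1,3-dipolar cycloaddition of a sulfine (a thiocarbonyl oxide) to an alkyne.

In the sulfine `C[C:7](C)=[S+:5][O-:3]`, C7 carries two methyl groups and is doubly bonded to S5. S5 bears the formal positive charge and is singly bonded to O3, which bears the formal negative charge. The three atoms C7, S5 and O3 form a chain, and its two ends, C7 and O3, are the atoms that take up new partners. In the alkyne `C[C:1]#[C:6]c1ccc(C#N)cc1`, C1 carries a methyl group and C6 carries a benzene ring with a cyano group at the para position; C1 and C6 are joined by a triple bond. The product `C[C:1]1=[C:6](c2ccc(C#N)cc2)[C:7](C)(C)[S:5][O:3]1` is a neutral five-membered ring in which C7 keeps its two methyl groups, S5 lies between C7 and O3, and C1 and C6 are joined by a double bond. Two bonds form: C7-C6 and O3-C1. The methyl-bearing C1 ends up bonded to O3, and the aryl-bearing C6 ends up bonded to C7. C7-S5 drops to a single bond, and C6-C1 becomes a double bond. The formal charges on S5 and O3 are gone in the product.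

What remains open is how the energy runs along this path. What follows is electronic energy at B3LYP-D3(BJ)/def2-SVP in the gas phase wherever nothing else is named, with each barrier counted from the complex of the two partners. By bond order is meant the Wiberg bond order in the IAO basis, by charge the IAO charge. The atoms to look at are C7 with C6, and O3 with C1. In the calculation, at 2% of the stretch of the path in which the bonds change the electronic energy at B3LYP-D3(BJ)/def2-SVP in the gas phase is 12.8 kcal/mol above the complex of the two partners, with C7-C6 at 2.80 Å (bond order 0.04), O3-C1 at 2.40 Å (0.08).

Where does the transition state lie? The transition state comes at 37% of the stretch of the path in which the bonds change. Judged by how far the bond changes have come, the transition state is early. The calculation assigns it a barrier of 22.9 kcal/mol in electronic energy above the complex of the two partners at B3LYP-D3(BJ)/def2-SVP in the gas phase. Beside it stands a barrier of 30.5 kcal/mol in electronic energy above the complex of the two partners at ωB97M-V/def2-TZVP//B3LYP-D3(BJ)/def2-SVP in the gas phase.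

Do C7-C6 and O3-C1 change together or one after the other? Along the path the bonds change in one stage. For the two new bonds, C7-C6 is half changed at 54% of the stretch of the path in which the bonds change, and O3-C1 is half changed at 44% of that stretch.

For C7 with C6 and O3 with C1, the calculation then finds that at 49% of the stretch of the path in which the bonds change the electronic energy at B3LYP-D3(BJ)/def2-SVP in the gas phase is 19.7 kcal/mol above the complex of the two partners, with C7-C6 at 2.31 Å (bond order 0.41), O3-C1 at 1.76 Å (0.61). At 49% of that stretch the path is not yet at its end: the energy there lies 64.1 kcal/mol above the minimum at the product end of the path. The step has a reaction energy of -44.4 kcal/mol in electronic energy between the minima at the two ends of the path at B3LYP-D3(BJ)/def2-SVP in the gas phase. Oxidised sulfur needs a larger basis than def2-SVP. With the geometries unchanged, a better level, ωB97M-V/def2-TZVP, gives this step a reaction energy of -38.5 kcal/mol.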